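Bonds to make and break, read off `COC(=O)[c:6]1[cH:7][cH:9]oc(=O)[cH:3]1.OC[C:4]#[CH:2]>>COC(=O)[C:6]1=[CH:7][C@H:9]2OC(=O)[C@@H:3]1[C:4](CO)=[CH:2]2`: C3-C4 and C9-C2 form, and no atom loses a partner.

As drawn, from left to right, this step is a Diels-Alder reaction of a 2-pyrone with an alkyne.

Note to self on the left side: `COC(=O)[c:6]1[cH:7][cH:9]oc(=O)[cH:3]1` is the pyrone, a six-membered ring of five carbons and one oxygen. Its ring oxygen is bonded to C9 and to the lactone carbonyl carbon, and that carbonyl carbon is bonded to C3. C3, C7 and C9 each carry one hydrogen. C6 carries the methyl ester group. The other partner, `[CH:2]#[C:4]CO`, is a terminal alkyne: C2 carries a hydrogen, C4 carries a hydroxymethyl group.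

Right side: `COC(=O)[C:6]1=[CH:7][C@@H:9]2[CH:2]=[C:4](CO)[C@H:3]1C(=O)O2` is one bicyclic molecule made from the two. C3 has four single bonds here, to its hydrogen, the lactone carbonyl carbon, C6 and C4. C9 has four as well, to its hydrogen, the ring oxygen, C7 and C2. C3-C6 drops to a single bond. C7-C9 drops to a single bond. C6-C7 rises to a double bond. C4-C2, triple in the alkyne, is a double bond in the product. Three bridges of two atoms each join C3 and C9: C6 and C7, C4 and C2, and the lactone oxygen with its carbonyl carbon. Worth keeping straight: the hydroxymethyl-bearing carbon C4 is bonded to C3, and C3 is the direct neighbour of the ester-bearing C6. C3 and C9 are both drawn as stereocentres.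

The two levels differ in how the energy is computed, not in the structures: the geometries are those of B3LYP-D3(BJ)/def2-SVP; reaction energies are differences between the separate, relaxed molecules of the two sides; electronic energies in the gas phase are used throughout.

The reaction energy of this step is -42.1 kcal/mol at B3LYP-D3(BJ)/def2-SVP, -34.8 kcal/mol at B3LYP-D3(BJ)/def2-TZVP; that is a shift of +7.3 kcal/mol.

In this class, with 389 steps counted, the median shift is +7.0 kcal/mol and eight of ten fall between +6.3 kcal/mol and +8.0 kcal/mol; among those counted, this step lies inside that span.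

Given a further step of the class, add 7.0 kcal/mol to its reaction energy at B3LYP-D3(BJ)/def2-SVP to estimate the one at B3LYP-D3(BJ)/def2-TZVP, give or take 1.0 kcal/mol, as far as that span reaches from the median; it is the shift's spread that the margin measures: how near either level comes to the true value is another matter.

Worked on this step, -42.1 kcal/mol plus 7.0 kcal/mol makes -35.1 kcal/mol; the value computed at B3LYP-D3(BJ)/def2-TZVP is -34.8 kcal/mol, a gap of 0.3 kcal/mol, inside the margin. On the same geometries the more reliable ωB97M-V/def2-TZVP gives this step a reaction energy of -43.3 kcal/mol.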